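`CC/[C:3](=[C:8](\C)[CH-:9][N+:2](C)=[CH2:4])[CH3:10]`

Two bonds to look for, H10-C4 and H10-C10, and you will find them in this step: `CC/[C:3](=[C:8](\C)[CH-:9][N+:2](C)=[CH2:4])[CH3:10]>>CC[C:3](/[C:8](C)=[CH:9]\[N:2](C)[CH3:4])=[CH2:10]`. The step drawn here, read from left to right, is a [1,6] shift of hydrogen from a methyl group, cis to the dipole on the far carbon of the vinyl group, to the methylene end of a vinyl azomethine ylide, giving an N-methyl-1-aminodiene. Which of those two bonds is made, and which is broken? H10-C10 breaks, and H10-C4 is the new bond. What are you looking at on the left? It is one molecule, neutral overall, with two formal charges: plus on N2 and minus on C9. N2 is double-bonded to C4, the methylene end of the ylide, and C3 is double-bonded to C8. C10 is the methyl carbon that gives up H10. It hangs on C3, which also carries an ethyl group, and a further methyl group sits on C8. And on the right? You again have one molecule, now with no formal charge on any atom: the aminodiene. C4 has become a methyl group on N2, and it holds the former H10. C10 has become a methylene end. What happens to the heavy-atom bonds in the same step? N2-C4 drops to a single bond, and so does C3-C8. C10-C3 rises to a double bond, and C8-C9 rises to a double bond. Where do those two double bonds stand in the product? C3-C8 joins them, and N2 sits on C9, at the far end of the diene from C10. For both reaction energies the reactant side's energy is taken off the product side's: a difference between the reactant and the product, each at its lowest located minimum; a single level serves throughout, B3LYP-D3(BJ)/def2-SVP in the gas phase, for geometries and harmonic frequencies too; the class is one in which one molecule becomes another; each species counts as an ideal gas at 1 atm, 298.15 K; what is called the entropy term is minus the temperature times the change of entropy: plus where entropy is lost, minus where it is gained. For this step the calculation gives a reaction energy of -21.9 kcal/mol in electronic energy and of -21.2 kcal/mol in free energy: its correction is +0.7 kcal/mol. This correction is made of +0.8 kcal/mol in zero-point energy and thermal enthalpy and -0.1 kcal/mol in the entropy term. Across all classes, over 17,607 computed steps in which one molecule becomes another (none larger than 26 non-hydrogen atoms), the corrections centre on a median of +0.1 kcal/mol, with four in five between -1.6 kcal/mol and +3.1 kcal/mol; for a step whose class is not counted, that gives the rule by the count of molecules: the electronic reaction energy as it stands, margin 3.0 kcal/mol. Taken by itself, this class has 127 counted steps with a median correction of +1.4 kcal/mol, and +0.3 kcal/mol to +2.5 kcal/mol holds four in five; the step told here stands inside that range. For a further step of the class: add 1.4 kcal/mol to its electronic reaction energy to obtain the one in free energy; margin 1.1 kcal/mol, and at least four in five of the counted corrections lie that near the median; what the margin covers is the correction's spread, not the error of a reaction energy; 1.1 kcal/mol on a median correction of 1.4 kcal/mol: more than half: what the class adds for a further step is the direction of the correction more than a number. Here the rule by the count of molecules leaves -21.9 kcal/mol as it stands, and the calculation gives -21.2 kcal/mol: a gap of 0.7 kcal/mol, inside that rule's margin of 3.0 kcal/mol. With the class known, -21.9 kcal/mol plus 1.4 kcal/mol comes to -20.5 kcal/mol, which leaves 0.7 kcal/mol to the computed -21.2 kcal/mol, inside the class's margin of 1.1 kcal/mol; the two estimates are equally close.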